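Question: which bonds change in `COC(=O)c1ccc([C:2]2=[C:5](C#N)[C@@H:6]3O[C@H:7]2[CH:8]=[CH:4]3)cc1>>COC(=O)c1ccc(-[c:2]2[c:5](C#N)[cH:6]o[cH:7]2)cc1.[CH:4]#[CH:8]`, and how high is the barrier of this step? As drawn, from left to right, this step is a retro-Diels-Alder loss of an alkyne from a 7-oxanorbornadiene to a furan. Bonds C6-C4 and C7-C8 have to be broken, and no new bond forms between atoms that are apart in the reactant. The other four changes are changes of order: C6-C5 rises to a double bond, C2-C7 rises to a double bond, C8-C4 rises to a triple bond, and C5-C2 drops to a single bond. The reactant `COC(=O)c1ccc([C:2]2=[C:5](C#N)[C@H:6]3[CH:4]=[CH:8][C@@H:7]2O3)cc1` is a bicycle whose two bridgeheads are C6 and C7, each bearing one hydrogen. Three bridges join them: the unlabelled oxygen atom, bonded to both; the pair C5 and C2, joined by the double bond C5-C2; and the pair C4 and C8, joined by the double bond C8-C4. C6 is bonded to C5 and C4, and C7 to C2 and C8. C5 bears the cyano group. C2 bears a phenyl ring, and that ring carries a methyl ester group at its para position. C4 and C8 bear one hydrogen each and no other group. The cyano-bearing C5 stands next to C6, and the aryl-bearing C2 next to C7. The new ring is the furan `COC(=O)c1ccc(-[c:2]2[cH:7]o[cH:6][c:5]2C#N)cc1`, closed through the oxygen between C6 and C7, and the pair C4 and C8 leaves as ethyne `C#C`, each carbon with its hydrogen. Electronic energies in the gas phase, barriers from the reactant at its lowest located minimum; both levels on geometries from B3LYP-D3(BJ)/def2-SVP. This step's barrier is 40.3 kcal/mol at M06-2X/def2-TZVP and 43.5 kcal/mol at ωB97M-V/def2-TZVP: it moves by +3.2 kcal/mol. Eight of ten of the 153 steps of its class computed alike show a move between +3.4 kcal/mol and +4.3 kcal/mol, with a median of +3.8 kcal/mol: this step lies under the lower end of that span. Add the class's median to a barrier at M06-2X/def2-TZVP: in eight of ten or more of these steps the sum lay within 0.5 kcal/mol of the barrier at ωB97M-V/def2-TZVP; on a next step of the class allow for as much. Tried on this step: 44.1 kcal/mol expected, 43.5 kcal/mol found at ωB97M-V/def2-TZVP: off by 0.6 kcal/mol, outside the allowance.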